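`C=[C:7]=[C:1](N)[CH2:6][C:5](=O)O`

The forecaster's first thought was that the carboxyl carbon should slide from one neighbour of C1 to the other. Let me set that down before I go on. I want the structures in front of me.

The reactant is `C=[C:7]=[C:1](N)[CH2:6][C:5](=O)O`. The product is `C=[C:7]([C:5](=O)O)[C:1](N)=[CH2:6]`. I read the labels. C5 is the acid carbon. C6 is the methylene carbon. C7 is the middle carbon of the cumulated unit. C1 bears the amino group and is bonded to both C6 and C7.

Now the bonds. C5-C6 breaks. C5-C7 forms. C7-C1 drops to a single bond. C1-C6 rises to a double bond. The reacting atoms C5, C6, C1 and C7 make a ring of four atoms at the saddle point. That much I can commit to from the drawings.

What did the forecaster make of this? It reasoned that such a shift should be hard, because the migrating carbon would have to bridge both carbons through partial bonds with poor overlap. The forecaster argued that two things would soften the climb. It thought that a carbonyl carbon could let the partial bonds turn polar, with negative charge on the carboxyl fragment and positive charge on the three-carbon unit. The forecaster pictured the amino group on C1 as a support for that positive charge through its lone pair. The forecaster judged the middle allene carbon to be a good place for a migrating group to arrive. The barrier was therefore expected to be below that of a pure hydrocarbon shift.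

On geometry, the forecaster pictured both partial bonds as strongly stretched. It thought that the product would be the stabler side and that the forming bond should therefore be stretched beyond the breaking one. The transition state was expected to be central.

Good. Now the geometry that the calculation gives. The saddle point shows 1.68 Å for C5-C6 and 1.69 Å for C5-C7 at the transition state. I set the two side by side: C5-C6 at the transition state, 1.68 Å, and C5-C7, 1.69 Å, are about the same.

Next I ask how much bonding sits in those contacts. A word on terms: by bond order is meant the Wiberg bond order in the IAO basis, by charge the IAO charge, at B3LYP-D3(BJ)/def2-SVP on the data set's geometries. The calculation gives a bond order of 0.75 for C5-C6 at the transition state and a bond order of 0.71 for C5-C7. The other two ring bonds come with a bond order of 1.23 for C7-C1 and a bond order of 1.09 for C1-C6. On how far each has come: C5-C6 has made 21% of its change in bond order, and C5-C7 has made 75% of its change in bond order. As a mean, the two forming and breaking bonds have made 48% of their change in bond order on average.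

The forecaster spoke of charge, and I look there too. The calculation puts 0.46 e on C5, with -0.09 e on C7 and -0.34 e on C6.

Now I need energies. The convention: energies are given in electronic energy at B3LYP-D3/TZVP in the gas phase, unless something else is named, and a barrier is counted from the reactant as the data set optimised it on its own. The RGD1 data set gives the energies, at B3LYP-D3/TZVP; ours, on the set's geometries, are the bond orders and charges, at B3LYP-D3(BJ)/def2-SVP; the set assigned the saddle point to this reaction with a trained classifier, and it reports no path followed from it at a DFT level. The data set lists this step in the opposite direction: the side told here as the reactant is the one that it lists as the product, and the barrier told here is counted from the data set's own energies of the saddle point and of that side.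

How high is the climb? The calculation gives a barrier in electronic energy at B3LYP-D3/TZVP in the gas phase (above the reactant as the data set optimised it on its own) that comes to 53.2 kcal/mol. Between the two sides it gives a -12.8 kcal/mol reaction energy in electronic energy at B3LYP-D3/TZVP in the gas phase (between the molecules of the two sides, each as the data set optimised it on its own). For the way back it gives a reverse barrier in electronic energy at B3LYP-D3/TZVP in the gas phase (above the product as the data set optimised it on its own) that comes to 66.0 kcal/mol.

Now item by item. On the breaking bond: the blind forecast of 2.08 Å for C5-C6 at the transition state was 0.40 Å too long. On the forming bond: the forecast of 2.22 Å for C5-C7 was 0.53 Å too long. On the look of the saddle point: the blind forecast that the transition state would be central holds: the transition state is central. On the barrier: the blind forecast of 36.0 kcal/mol for the barrier in electronic energy at B3LYP-D3/TZVP in the gas phase (above the reactant as the data set optimised it on its own) was 17.2 kcal/mol too low.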